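Two bonds have to form in `Cl/[C:8](=[CH:4]\CCCC[CH:9]=[CH2:2])[CH:1]=[CH2:7]>>Cl[C:8]1=[CH:1][CH2:7][CH2:2][C@H:9]2CCCC[C@@H:4]21`: C4-C9 and C7-C2. No atom leaves in this step. C4-C8, C1-C7 and C9-C2 each drop to a single bond, and C8-C1 rises to a double bond.

As drawn, from left to right, this step is an intramolecular Diels-Alder reaction.

Start reading the reactant at the chlorine, which sits on C8. C8 is double-bonded to C4 and singly bonded to C1, and C1 is double-bonded to C7. The four carbons C7, C1, C8 and C4 make up the diene. C7 is a methylene end, while C4 carries one hydrogen and the chain. From C4, that chain of four methylene groups runs to C9, and C9 is double-bonded to C2, the second methylene end.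

The two new bonds join the ends of the diene to the two carbons of the C9-C2 double bond, so a ring closes through C4, C8, C1, C7, C2 and C9. The chain closes a second ring through C4 and C9. The product as drawn holds two six-membered rings that share one bond. In it the chlorine still stands on C8, and C8-C1 is the one double bond that remains. C4 and C9 each carry one hydrogen there and are stereocentres.

Now for the path itself. Unless something else is named, barriers are counted from the minimum at the reactant end of the path and given in electronic energy, in the gas phase, at B3LYP-D3(BJ)/def2-SVP, and bond orders are Wiberg bond orders in the IAO basis and charges are IAO charges. The atoms to watch are C4 and C9 on one side, C7 and C2 on the other. The point at 4% of the stretch of the path in which the bonds change has an electronic energy at B3LYP-D3(BJ)/def2-SVP in the gas phase of 9.4 kcal/mol above the minimum at the reactant end of the path, with 2.69 Å for C4-C9 (bond order 0.05), 2.70 Å for C7-C2 (0.06).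

Where does the transition state lie? The transition state is reached at 47% of the stretch of the path in which the bonds change. The two forming bonds have made 36% of their change in bond order at the transition state, on average: by that measure (under 40% early, over 60% late) it is early; where it lies on the way, in per cent of the stretch, is another measure. The path has a single stage.

How high does the energy stand at that saddle point? The calculation finds a barrier of 19.5 kcal/mol in electronic energy above the minimum at the reactant end of the path at B3LYP-D3(BJ)/def2-SVP in the gas phase. Beside it stands a barrier of 25.1 kcal/mol in electronic energy above the minimum at the reactant end of the path at ωB97M-V/def2-TZVP//B3LYP-D3(BJ)/def2-SVP in the gas phase.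

What have C4-C9 and C7-C2 become at the next point worth reading? The point at 51% of the stretch of the path in which the bonds change has an electronic energy at B3LYP-D3(BJ)/def2-SVP in the gas phase of 19.1 kcal/mol above the minimum at the reactant end of the path, with 2.28 Å for C4-C9 (bond order 0.38), 2.15 Å for C7-C2 (0.46). From the point at 51% of that stretch the energy has 54.4 kcal/mol yet to fall to the minimum at the product end of the path. The step as drawn comes with a -35.3 kcal/mol reaction energy in electronic energy between the minima at the two ends of the path at B3LYP-D3(BJ)/def2-SVP in the gas phase.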